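The forecaster could see the drawn structures, the bonds that change, the level and the medium, and it could see no number from the calculation. The step as drawn is `CC(C)(C)O[C@@:8](Oc1ccccc1)([N@@H+:7](CCNc1ccc(C#N)cn1)CC(=O)N1CCSC1)[O-:3].c1c[nH:10][c:1](=[O:11])cc1>>O=C(N1CSCC1)C[N:7]([C@:8](Oc1ccccc1)(OC(C)(C)C)[OH:3])CCNc1ncc(cc1)C#N.c1[n:10][c:1](ccc1)[OH:11]`. As drawn, the step is a proton relay through 2-pyridone which converts a zwitterionic tetrahedral adduct into the neutral one.

What can be read off the drawing? The substrate has N7 bearing H7 and a positive formal charge, and O3 on C8 bearing a negative formal charge. C8 also bears a tert-butoxy group and a phenoxy group. The pyridone has H10 on N10 and O11 on C1. Two bonds form, O3-H10 and H7-O11, and two break, N7-H7 and N10-H10.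

How high should the barrier be? The forecaster reasoned that charges separated on nearby atoms would be very costly, and that neutralising them should release a great deal of energy. It judged N7 a poor base on a carbon with three oxygens, and H7 should then be unusually acidic. The forecaster thought O3 a strongly basic alkoxide. Both partners should therefore favour transfer. The forecaster expected the cost to come mainly from compressing the ring and from slight motion of the heavy atoms.

How far should the two hydrogens have moved at the transition state? The forecaster reasoned that the alkoxide would pull hard on H10, so N10-H10 should be stretched beyond its normal length. It thought O11 a weaker base than O3 that would become much more basic as N10-H10 stretched. The forecaster expected H7 to move less far than H10, but the acidic H7 should be well engaged with O11.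

What do the energies come to? A neural network potential named OrbMol v2 yielded the coordinates and energies. As for the energies, gas-phase free energy (1 atm, 298 K, low modes after Grimme) is meant, measured from the starting minimum, unless noted; at the start of the path the molecules lie together as one complex. Across the step the computation returns a reaction energy of -1.5 kcal/mol between the two end minima, with the products together as one complex. At this level, and between these minima, the step releases less energy than the forecaster expected. The height of the step comes out as a barrier of 2.8 kcal/mol. The blind forecast of 3.5 kcal/mol for the barrier came out 0.7 kcal/mol too high. The path began from a single starting conformer.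

Where does H10 stand at the transition state? The pyridone in the reactant has N10-H10 measuring 1.04 Å at the reactant end of the path, and the saddle point has N10-H10 measuring 1.35 Å at the transition state. The guess of 1.25 Å for N10-H10 was 0.10 Å too short. On the receiving side of H10, the saddle point shows O3-H10 of length 1.16 Å in the transition state, and the product has an O3-H10 length of 0.99 Å at the product end.

Now the bonds themselves. Wiberg bond orders come from GFN2-xTB. Around H10, the transition state shows an N10-H10 bond order of 0.36 in the transition structure and an O3-H10 bond order of 0.50. Around H7, it shows an N7-H7 bond order of 0.66 and an H7-O11 bond order of 0.23. The two carbon-oxygen bonds on the list appear there with a C8-O3 bond order of 1.12 and an O11-C1 bond order of 1.37.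

That leaves the lengths around H7. The substrate in the reactant has N7-H7 of length 1.05 Å at the start of the path, and the saddle point has N7-H7 of length 1.12 Å at the saddle. N7-H7 in the transition state, 1.12 Å, is shorter than N10-H10, 1.35 Å. At O11, the product has H7-O11 at 1.00 Å in the path's last minimum, and the saddle point has H7-O11 of length 1.44 Å at the transition state. The forecast of 1.40 Å for H7-O11 ended up 0.04 Å too short. The potential imitates ωB97M-V with def2-TZVPD. A fit to DFT on like steps lowered the energy of the saddle point by three tenths of a kcal/mol.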